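Let us put the step on the board and read it from left to right: `N#Cc1ccc([N+:5]([CH-:3][CH:2]=[CH2:1])=[CH2:8])cc1>>N#Cc1ccc([N:5]2[CH:3]=[CH:2][CH2:1][CH2:8]2)cc1`. N5 carries the formal positive charge and C3 the formal negative one. Three groups sit on N5: a benzene ring with a cyano group at the position opposite the nitrogen, the methylene end C8 joined by a double bond, and C3. Next to C3 stands C2, and C2 is doubly bonded to the methylene end C1. As drawn, from left to right, this step is a 1,5-electrocyclisation of a C-vinyl azomethine ylide.

Now we compare the two sides of the arrow. C8-C1 forms. C3-C2 rises to a double bond, while C2-C1 and N5-C8 each drop to a single bond. The formal charges are gone on the right, where we have a neutral five-membered ring with one nitrogen, and the aryl group still sits on that nitrogen.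

How high is the saddle point on the way to that ring? And when we say "the barrier", which number do we mean? One saddle point can carry several numbers, each correct for its own setting, and we want to see how far apart they lie here. We begin by fixing our terms: what follows is electronic energy at ωB97M-V/def2-TZVP on geometries from B3LYP-D3(BJ)/def2-SVP in the gas phase wherever nothing else is named, with each barrier counted from the reactant at its lowest located minimum. On that footing, the calculation arrives at a 6.9 kcal/mol barrier in electronic energy above the reactant at its lowest located minimum at ωB97M-V/def2-TZVP//B3LYP-D3(BJ)/def2-SVP in the gas phase.

What happens if we leave every atom where it is and change only the method applied to those structures? Keeping the structures of the saddle point and of the minima on both sides as B3LYP-D3(BJ)/def2-SVP gave them, the barrier in electronic energy above the reactant at its lowest located minimum in the gas phase is 8.3 kcal/mol at B3LYP-D3(BJ)/def2-SVP, 8.7 kcal/mol at B3LYP-D3(BJ)/def2-TZVP, 7.5 kcal/mol at PBE0-D3(BJ)/def2-TZVP, 7.8 kcal/mol at ωB97X-D/6-311+G(d,p) and 6.9 kcal/mol at ωB97M-V/def2-TZVP.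

We can also take these one at a time, each against the level that supplied the geometries. Set against B3LYP-D3(BJ)/def2-SVP, B3LYP-D3(BJ)/def2-TZVP//B3LYP-D3(BJ)/def2-SVP moves the barrier, counted from the reactant at its lowest located minimum, by 0.4 kcal/mol, which counts as about the same, both in electronic energy in the gas phase. Then, set against B3LYP-D3(BJ)/def2-SVP, PBE0-D3(BJ)/def2-TZVP//B3LYP-D3(BJ)/def2-SVP moves the barrier, counted from the reactant at its lowest located minimum, by 0.8 kcal/mol, which counts as about the same, both in electronic energy in the gas phase. And set against B3LYP-D3(BJ)/def2-SVP, ωB97X-D/6-311+G(d,p)//B3LYP-D3(BJ)/def2-SVP moves the barrier, counted from the reactant at its lowest located minimum, by 0.5 kcal/mol, which counts as about the same, both in electronic energy in the gas phase.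

What remains on the board is the surrounding medium. How does a continuum change the number for this same saddle point? Going from the gas phase to a conductor-like polarizable continuum model of acetonitrile at B3LYP-D3(BJ)/def2-SVP, in electronic energy, moves the barrier, counted from the reactant at its lowest located minimum, by 0.3 kcal/mol, which counts as about the same. With the second model of that solvent, going from the gas phase to the SMD (solvation model based on density) continuum model of acetonitrile at B3LYP-D3(BJ)/def2-SVP, in electronic energy, moves the barrier, counted from the reactant at its lowest located minimum, by 0.8 kcal/mol, which counts as about the same. Turning to the other solvent, going from the gas phase to a conductor-like polarizable continuum model of toluene at B3LYP-D3(BJ)/def2-SVP, in electronic energy, moves the barrier, counted from the reactant at its lowest located minimum, by 0.2 kcal/mol, which counts as about the same. And with its second model, going from the gas phase to the SMD (solvation model based on density) continuum model of toluene at B3LYP-D3(BJ)/def2-SVP, in electronic energy, moves the barrier, counted from the reactant at its lowest located minimum, by 0.4 kcal/mol, which counts as about the same.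

Where, then, does the step lead once the ring has closed? The step shows a reaction energy in electronic energy between the minima at the two ends of the path at B3LYP-D3(BJ)/def2-SVP in the gas phase that comes to -46.6 kcal/mol. It has a reaction energy in electronic energy between the minima at the two ends of the path at ωB97M-V/def2-TZVP//B3LYP-D3(BJ)/def2-SVP in the gas phase that comes to -51.5 kcal/mol.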